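Question: which bonds does the step between the two molecules below make, which does it remove, and what sits at the atoms concerned?

Answer: two molecules stand on the left of the step. The first, `[Cl:5][C:2][Cl:1]`, is a neutral carbon, C2, that carries two chlorines, Cl1 and Cl5, and has no hydrogen. The second, `CC(C)(c1ccc(Cl)cc1)[C:3]#[CH:7]`, is an alkyne with its triple bond between C3 and C7. C7 is the hydrogen-bearing end of that triple bond. C3 is joined to a quaternary carbon, and that carbon bears two methyl groups and a phenyl ring with a chlorine in the para position. One molecule stands on the right: `CC(C)(c1ccc(Cl)cc1)[C:3]1=[CH:7][C@:2]1([Cl:5])[Cl:1]`.

The step drawn here, read from left to right, is an addition of a singlet carbene to an alkyne (a cyclopropene forms).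

Two bonds are new on the product side: C2-C7 forms, and C2-C3 forms. Both start from the same carbon and end on the two carbons of the alkyne, and a three-membered ring closes from C2, C3 and C7. As drawn, the step breaks no bond between any two atoms, and every atom of the two molecules on the left stands in the one molecule on the right. C7-C3 is a triple bond on the left and the double bond of the ring on the right. The saturated ring carbon is C2, and C7 and C3 are the two alkene carbons. No atom carries a formal charge on either side. Counted by drawn bonds, C2 has two on the left and four on the right.

Both reaction energies are taken between the separate, relaxed molecules of the two sides, the reactant side's energy being taken off the product side's; geometries, harmonic frequencies and energies are all computed at B3LYP-D3(BJ)/def2-SVP in the gas phase; the class is one in which two molecules become one; each species counts as an ideal gas at 1 atm, 298.15 K.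

This step has an electronic reaction energy of -74.5 kcal/mol; in free energy it stands at -58.2 kcal/mol: a correction of +16.3 kcal/mol.

The entropy term alone comes to +13.3 kcal/mol: the product is one molecule where two moved and turned freely, and that motion is now vibration; the rest of the correction, +3.0 kcal/mol, is zero-point energy and thermal enthalpy.

Leaving the class aside and counting all 22,021 computed steps in which two molecules become one, none larger than 28 non-hydrogen atoms, around a median of +18.1 kcal/mol, four in five of the corrections lie from +16.1 kcal/mol to +19.7 kcal/mol; where no class is known, add 18.1 kcal/mol to the electronic reaction energy and keep a margin of 2.0 kcal/mol. That count is mostly of cycloadditions, though, and a whole class of any kind can lie outside its margin, often at about 15 kcal/mol.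

Set apart as this class, 239 counted steps show a median correction of +16.0 kcal/mol, with +15.2 kcal/mol to +16.9 kcal/mol for four in five; this step lies inside that range.

To estimate the reaction energy in free energy of a further step of this class, add 16.0 kcal/mol to its electronic reaction energy and allow 0.9 kcal/mol (how far that range reaches from its median); the two margins come from how far the corrections scatter; the error of the level itself is in neither.

Here the rule by the count of molecules yields -56.4 kcal/mol and the calculation -58.2 kcal/mol: a gap of 1.8 kcal/mol, inside that rule's margin of 2.0 kcal/mol.

With the class's median instead, -74.5 kcal/mol plus 16.0 kcal/mol makes -58.5 kcal/mol, 0.3 kcal/mol away from the computed -58.2 kcal/mol, inside the class's margin of 0.9 kcal/mol; of the two the class's rule lands nearer. On the same geometries the more reliable ωB97M-V/def2-TZVP gives this step an electronic reaction energy of -68.4 kcal/mol.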